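`C1CCC([C@@H:3]([CH:7]=[CH2:1])[S:2][C:6]#[N:4])C1>>C1CCC(/[CH:3]=[CH:7]/[CH2:1][N:4]=[C:6]=[S:2])C1`

`c1coc([C@H:3]([CH:7]=[CH2:1])[S:2][C:6]#[N:4])n1>>c1coc(/[CH:3]=[CH:7]/[CH2:1][N:4]=[C:6]=[S:2])n1`

The two reactions drawn here belong to one class: read from left to right, each is a [3,3]-sigmatropic rearrangement of an allylic cyanate or thiocyanate to an isocyanate or isothiocyanate.

The single change between the two structures is the group on C3: a cyclopentyl ring in the cyclopentyl member, an oxazol-2-yl ring in the oxazol-2-yl member. The cyclopentyl ring is saturated, with five carbon atoms. The oxazol-2-yl ring also has five atoms, among them one oxygen and one nitrogen, and it is attached through the carbon between those two. Each starting molecule is an allylic thiocyanate. C3 carries a hydrogen, the ring, the sulfur S2 and a vinyl group made of C7 and the terminal methylene carbon C1. S2 is bonded to the cyano carbon C6, and C6 is triple-bonded to N4. In both reactions N4-C1 forms and S2-C3 breaks. C3-C7 rises to a double bond, C7-C1 drops to a single bond, and C6-S2 rises to a double bond. N4-C6 is drawn triple on the left and double on the right. The reacting atoms C1, C7, C3, S2, C6 and N4 form a ring of six atoms at the transition state. The changed group stands directly on C3, an atom that loses a bond. Each product is an allylic isothiocyanate: N4 is attached to the methylene carbon C1, and the ring stands on C3 of a trans double bond.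

For either member a barrier is the height above the reactant at its lowest located minimum; both levels are asked on one set of geometries, optimised at B3LYP-D3(BJ)/def2-SVP; every barrier below is an electronic energy in the gas phase; no lower barrier is named where the two lie within 1.0 kcal/mol.

At B3LYP-D3(BJ)/def2-SVP the calculation gives 16.3 kcal/mol for the cyclopentyl member and 10.7 kcal/mol for the oxazol-2-yl member; between the two lies a gap of 5.6 kcal/mol, the oxazol-2-yl member being the lower.

The cyclopentyl member's barrier stands at 16.5 kcal/mol and the oxazol-2-yl member's at 11.7 kcal/mol at B3LYP-D3(BJ)/def2-TZVP; the gap is 4.8 kcal/mol, and the lower barrier is the oxazol-2-yl member's.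

Set against B3LYP-D3(BJ)/def2-SVP, B3LYP-D3(BJ)/def2-TZVP moves the cyclopentyl member's barrier by +0.2 kcal/mol and the oxazol-2-yl member's by +1.0 kcal/mol; the oxazol-2-yl member's barrier less the cyclopentyl member's makes a gap of -5.6 kcal/mol before the change and of -4.8 kcal/mol after, a move of 0.8 kcal/mol.

Among 206 counted pairs that 148 reactions of the class form, by size, the median move is 2.0 kcal/mol for a barrier and 0.4 kcal/mol for a gap, and eight gaps of ten move by 0.7 kcal/mol or less; the order that is called at B3LYP-D3(BJ)/def2-SVP, in 141 pairs, stands at B3LYP-D3(BJ)/def2-TZVP in 134, is turned round in none and is too close to call in 7; this pair is among those counted.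

When a further pair of the class is taken up, what the gap is at B3LYP-D3(BJ)/def2-SVP serves as the estimate at B3LYP-D3(BJ)/def2-TZVP, and 0.7 kcal/mol is what eight of ten keep within; a single barrier is another matter: its median move, 2.0 kcal/mol, is at least twice the gap's, 0.4 kcal/mol; none of these numbers says how accurate either level is.

With 0.8 kcal/mol, the move of this pair's gap lies beyond the 0.7 kcal/mol that eight of ten keep; the pair's order holds: the oxazol-2-yl member has the lower barrier at B3LYP-D3(BJ)/def2-SVP and at B3LYP-D3(BJ)/def2-TZVP.

How often such an estimate holds was counted on some computed cases of the class; for further cases it may hold less often.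

Outside that comparison, on the same geometries, the more reliable ωB97M-V/def2-TZVP gives barriers of 24.8 kcal/mol for the cyclopentyl member and 22.2 kcal/mol for the oxazol-2-yl member.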